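`n1c2c([n:9]cc1)c(c(CCCC)c(=O)n2-c1ccccc1)O.C[CH2:4][Br:1]`

N9-C4 has to form and C4-Br1 has to break, as drawn: `n1c2c([n:9]cc1)c(c(CCCC)c(=O)n2-c1ccccc1)O.C[CH2:4][Br:1]>>c1(c2c(n(-c3ccccc3)c(=O)c1CCCC)ncc[n+:9]2[CH2:4]C)O.[Br-:1]`. In kind, the step is a halide displacement at carbon by the ring nitrogen of a pyridine-type heteroarene. The substrate is two fused six-membered rings. One carries the butyl group, the hydroxyl group, the carbonyl group and a nitrogen with a phenyl group on it; the other holds two nitrogens. N9 is one of those two, with no group on it as drawn. The ring carbon next to N9 is bonded to the carbon with the hydroxyl group. On the other partner, C4 bears a methyl group, two hydrogens and Br1. In the product N9 has a formal positive charge and an ethyl group, and Br1 is bromide. Open points for these notes: how far apart are the reacting atoms, which partner gives up charge, and how high is the climb?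

Distances next. The optimised structures have a C4-Br1 length of 1.96 Å at the reactant end of the path and 1.88 Å for N9-C4 and 2.63 Å for C4-Br1 in the transition state. Beside them goes N9-C4 at 1.47 Å at the product end. How much bonding do those two distances carry? Here, GFN2-xTB provided the Wiberg bond orders and the charges. The two bonds stand as N9-C4 with a bond order of 0.51 at the transition state and C4-Br1 with a bond order of 0.32.

Which partner gives electrons? The substrate has given up charge at the transition state, and the bromoethane has taken up charge at the saddle point.

Now the climb. The structures and energies come from OrbMol v2, which is a neural network potential. For its height, gas-phase electronic energy is meant, measured from the isolated molecules, unless noted. The computation shows a barrier of 34.4 kcal/mol. The path started from one starting conformer. The potential approximates ωB97M-V in def2-TZVPD.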